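In `Fc1c(F)c(F)c([N:2]=[N+:6]=[N-:7])c(F)c1F.CO/[CH:5]=[CH:3]/C=O>>CO[C@@H:5]1[N:2](c2c(F)c(F)c(F)c(F)c2F)[N:6]=[N:7][C@H:3]1C=O`, each reacting end has its own surroundings: N2 bears the pentafluorophenyl ring, C5 bears the methoxy group and C3 bears the aldehyde group, while N7 is the terminal nitrogen of the azide and N6 stands between N2 and N7. C5 and C3 are joined by the double bond of the alkene. As drawn, from left to right, this step is a 1,3-dipolar cycloaddition of an azide to an alkene. In the product N2-C5 and N7-C3 are new bonds, C5-C3 drops to a single bond, and N2-N6 drops to a single bond too. So C5, N2, N6, N7 and C3 close a ring of five atoms, with the methoxy group still on C5 and the aldehyde group still on C3. The shape of the saddle point is s-cis: the oxygen of the non-reacting carbonyl group on C3 lies on the same side of its bond to C3 as the double bond C5-C3.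

How high is the barrier of this step? From which starting point is it counted, and how far does the number move with the level of theory? The setting, unless another is named: electronic energy, ωB97M-V/def2-TZVP//B3LYP-D3(BJ)/def2-SVP, the gas phase, with a barrier measured from the separated molecules. For this saddle point the calculation gives an 18.5 kcal/mol barrier in electronic energy above the separated molecules at ωB97M-V/def2-TZVP//B3LYP-D3(BJ)/def2-SVP in the gas phase.

That count starts from the two molecules apart. The two partners can also meet beforehand, and the reactant end of the path is then a minimum of its own. The same saddle point then carries a 26.2 kcal/mol barrier in electronic energy above the complex of the two partners at ωB97M-V/def2-TZVP//B3LYP-D3(BJ)/def2-SVP in the gas phase. How far apart do the two zeros lie at the level of the geometries? Counted from the complex of the two partners the barrier in electronic energy at B3LYP-D3(BJ)/def2-SVP in the gas phase is 11.6 kcal/mol higher than counted from the separated molecules. Keep basis-set superposition in mind: with a double-zeta basis, partners that sit close use each other's basis functions, so the complex and the saddle point both come out a few kcal/mol too low relative to the separated molecules.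

Turn now to the level of theory. One set of structures, the saddle point and the minima on both sides as optimised at B3LYP-D3(BJ)/def2-SVP, gives a barrier in electronic energy above the separated molecules in the gas phase of 11.8 kcal/mol at B3LYP-D3(BJ)/def2-SVP, 15.0 kcal/mol at M06-2X/6-31G(d), 21.8 kcal/mol at M06-2X/def2-TZVP, 17.7 kcal/mol at ωB97X-D/6-311+G(d,p) and 18.5 kcal/mol at ωB97M-V/def2-TZVP. Three of these levels are also set against the level that produced the geometries. In the first of these comparisons, with B3LYP-D3(BJ)/def2-SVP as the reference, M06-2X/6-31G(d)//B3LYP-D3(BJ)/def2-SVP gives a barrier, counted from the separated molecules, that is 3.2 kcal/mol higher, in electronic energy in the gas phase. In the second, with B3LYP-D3(BJ)/def2-SVP as the reference, M06-2X/def2-TZVP//B3LYP-D3(BJ)/def2-SVP gives a barrier, counted from the separated molecules, that is 10.0 kcal/mol higher, in electronic energy in the gas phase. In the third, with B3LYP-D3(BJ)/def2-SVP as the reference, ωB97X-D/6-311+G(d,p)//B3LYP-D3(BJ)/def2-SVP gives a barrier, counted from the separated molecules, that is 5.9 kcal/mol higher, in electronic energy in the gas phase.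

What remains is where the step leads, to the ring of the product `CO[C@H]1[C@H](C=O)N=NN1c1c(F)c(F)c(F)c(F)c1F`. The path has a reaction energy that comes to -8.1 kcal/mol in electronic energy between the minima at the two ends of the path at B3LYP-D3(BJ)/def2-SVP in the gas phase. The step ends with a reaction energy that comes to -16.2 kcal/mol in electronic energy between the minima at the two ends of the path at ωB97M-V/def2-TZVP//B3LYP-D3(BJ)/def2-SVP in the gas phase.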